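Which bonds have to break, and which have to be made, in `CC(C)C[C:2]1=[CH:1][CH2:4][C:9](=[O:5])[C@@H:8]1C>>CC(C)C/[C:2]([CH:1]=[CH2:4])=[CH:8]\C.[C-:9]#[O+:5]`? C4-C9 and C8-C9 break, and no bond forms between atoms that were unbonded.

The step drawn here, read from left to right, is a cheletropic loss of carbon monoxide from a cyclic ketone to a diene.

What is the reactant? It is a ketone with a five-membered ring. C9 carries O5 by a double bond and is joined to C4 and C8. C1-C2 is the double bond of the ring. C4 is a methylene group and C1 bears one hydrogen. C2 bears an isobutyl group, and C8, a stereocentre, bears a methyl group and one hydrogen.

What do the products look like? C9 leaves with O5 as carbon monoxide, where C9-O5 is drawn as a triple bond, with a negative formal charge on C9 and a positive one on O5. C4, C1, C2 and C8 make up the diene. C4-C1 rises to a double bond, C2-C8 rises to a double bond, and C1-C2 drops to a single bond. The isobutyl group on C2 and the methyl group on C8 stand on the same side of C2-C8.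

Barriers are heights above the reactant at its lowest located minimum; nothing was optimised in a solvent model: the gas-phase geometries are kept, and the energy in such a model is computed on them as they are; every barrier here is an electronic energy at B3LYP-D3(BJ)/def2-SVP.

The barrier of this step is 53.9 kcal/mol in the gas phase, 56.0 kcal/mol in a conductor-like polarizable continuum model of acetonitrile; that makes a shift of +2.1 kcal/mol.

Looking at all 453 counted steps of this class, the shifts centre on a median of +1.9 kcal/mol, with eight of ten inside +1.0 kcal/mol to +2.4 kcal/mol; this step is one of the counted; it lies within that span.

Turning to a further step of this class, to get the barrier in the conductor-like model of acetonitrile, add 1.9 kcal/mol to the one in the gas phase; the margin that goes with the estimate is 0.9 kcal/mol, the farthest that the span runs from its median; the margin is as wide as the shift scatters in the class and says nothing of a model's accuracy.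

For the step at hand, 53.9 kcal/mol plus 1.9 kcal/mol gives 55.8 kcal/mol; the barrier computed in the conductor-like model of acetonitrile is 56.0 kcal/mol, a distance of 0.2 kcal/mol, inside the margin; with nothing added the gap would be 2.1 kcal/mol.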